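What changes in this step, and how high is its barrier?

Let us start with the drawing: `COc1ccc([C:6]2=[CH:9][C:8](=O)[C@H:4]2C#N)cc1>>COc1ccc(/[C:6]([CH:9]=[C:8]=O)=[CH:4]/C#N)cc1`. The reactant is a four-membered ring of C4, C6, C8 and C9. C8 is the carbonyl carbon, with its oxygen outside the ring. On one side of C8 stands C4, a stereocentre that bears one hydrogen and the cyano group. On the other side stands C9, which bears one hydrogen and is joined to C6 by the double bond of the ring. C6 carries an aryl group, a benzene ring with a methoxy group para to C6, and its remaining ring bond goes to C4.

As drawn, from left to right, this step is an electrocyclic ring opening of a cyclobutenone to a vinylketene.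

The one bond that breaks is C8-C4, between the carbonyl carbon and the carbon bearing the cyano group, and the ring opens there. C6-C4 rises to a double bond, C9-C6 drops to a single bond, and C8-C9 rises to a double bond. In the open-chain product, C8 is the central carbon of a ketene unit, with double bonds to its oxygen and to C9. C4, no longer a stereocentre, is now an alkene carbon.

Geometries from B3LYP-D3(BJ)/def2-SVP; on them electronic energies in the gas phase, barriers from the minimum at the reactant end of the path. This step's barrier reads 23.2 kcal/mol at M06-2X/def2-TZVP and 23.8 kcal/mol at ωB97M-V/def2-TZVP, a move by +0.6 kcal/mol. Eight of ten of the 96 steps of its class computed alike show a move between +0.6 kcal/mol and +1.5 kcal/mol, with a median of +0.9 kcal/mol: this step lies at the lower edge of that span. Take the barrier at M06-2X/def2-TZVP of a next step computed alike and add the median of its class; the barrier at ωB97M-V/def2-TZVP should lie within 0.6 kcal/mol of that: eight of ten or more of the counted steps lay inside. Taken as it is, this step's barrier at M06-2X/def2-TZVP misses the one at ωB97M-V/def2-TZVP by 0.6 kcal/mol; adding the median gives 24.1 kcal/mol and leaves 0.3 kcal/mol: within the allowance. This step is one of the 96 steps counted.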